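Notes to self on a methoxy shift, forecast against calculation. The forecaster could see the two drawn structures, the list of bonds that change, the method and the medium; it could see no geometry of the saddle point and no energy.

The structures. The reactant is `CC[C:1](C)([N:5]=[C:3]=N)[O:8]C` and the product is `[H]/N=[C:3](\[N:5]=[C:1](\C)CC)[O:8]C`. In the reactant C1 carries an ethyl group, a methyl group, the nitrogen N5 and the methoxy oxygen O8. N5 is doubly bonded to C3, and C3 is doubly bonded to a terminal nitrogen that bears a hydrogen. Between the two pictures C1-O8 breaks and C3-O8 forms. As drawn, C1-N5 rises to a double bond and C3-N5 drops to a single bond. N5 is bonded to both carbons on both sides, so the reacting atoms C1, N5, C3 and O8 make a ring of four atoms at the transition state.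

The forecast. The forecaster reasoned that an oxygen lone pair would push onto C3 and, mistakenly, that the electrons of the breaking bond would go into a new double bond at C1; those electrons stay with the oxygen, and the new double bond takes its electrons from the N5 side. It thought the alkyl groups on C1 would stabilise positive character developing there. It argued that a four-centre shift should suffer from an awkward geometry and poor orbital overlap, so the barrier was expected to be well above that of an easy rearrangement without being extreme. On the geometry the forecaster pictured the two carbons kept apart by the bridging N5, and it expected the oxygen to sit roughly between them. The breaking bond should then be clearly stretched, and the forming bond was expected to be a little longer than the breaking one. The forecaster judged the step to be energetically favourable, and it concluded that the transition state should be balanced, that is, central.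

The calculation, geometry to begin with. The saddle point shows C1-O8 at 1.74 Å and C3-O8 at 1.58 Å at the transition state. Setting the two distances side by side: C1-O8 at the transition state, 1.74 Å, is longer than C3-O8, 1.58 Å. For what follows, charges are IAO charges and bond orders are Wiberg bond orders in the IAO basis, at B3LYP-D3(BJ)/def2-SVP on the data set's geometries. The two bonds to oxygen show a bond order of 0.55 for C1-O8 at the transition state and a bond order of 0.66 for C3-O8. The two bonds to N5 show a bond order of 1.14 for C1-N5 and a bond order of 1.41 for C3-N5. On how much each oxygen bond has changed: C1-O8 has made 42% of its change in bond order, and C3-O8 has made 63% of its change in bond order. As an average, the two forming and breaking bonds have made 52% of their change in bond order on average. For the charges in the ring the calculation gives C1 with a charge of 0.38 e, C3 with a charge of 0.40 e and O8 with a charge of -0.31 e.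

Now the energies. The convention: the level is B3LYP-D3/TZVP in the gas phase and the energies are given in electronic energy, unless something else is named; a barrier is counted from the reactant as the data set optimised it on its own. The saddle point and the energies, at B3LYP-D3/TZVP, come from the RGD1 data set, which assigned the saddle point to this reaction with a trained classifier and reports no path followed from it at a DFT level; ours, on the data set's geometries, are the bond orders and charges, at B3LYP-D3(BJ)/def2-SVP. The data set lists this step in the opposite direction: the side told here as the reactant is the one that it lists as the product, and the barrier told here is counted from the data set's own energies of the saddle point and of that side. For the forward step the calculation gives a barrier in electronic energy at B3LYP-D3/TZVP in the gas phase (above the reactant as the data set optimised it on its own) that comes to 41.7 kcal/mol. Between the two sides it gives a reaction energy in electronic energy at B3LYP-D3/TZVP in the gas phase (between the molecules of the two sides, each as the data set optimised it on its own) that comes to -7.3 kcal/mol. For the way back it gives a reverse barrier in electronic energy at B3LYP-D3/TZVP in the gas phase (above the product as the data set optimised it on its own) that comes to 49.0 kcal/mol.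

The verdicts, item by item. On the barrier: the blind forecast of 32.0 kcal/mol for the barrier in electronic energy at B3LYP-D3/TZVP in the gas phase (above the reactant as the data set optimised it on its own) came out 9.7 kcal/mol too low. On the breaking bond: the blind forecast of 1.92 Å for C1-O8 at the transition state came out 0.18 Å too long. On the forming bond: the forecast of 2.02 Å for C3-O8 came out 0.44 Å too long. On the character of the saddle point: the blind forecast that the transition state would be central holds: the transition state is central.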